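What sits on or next to the reacting atoms of `CC(=O)O[C:4]([CH:5]=[CH2:7])=[CH2:9].CO/[CH:1]=[CH:3]/C#N>>CO[C@@H:1]1[CH2:9][C:4](OC(C)=O)=[CH:5][CH2:7][C@H:3]1C#N`? C1 carries a methoxy group, C3 carries a cyano group, and C1 and C3 share a double bond. C4 carries an acetoxy group and stands between C9 and C5. C4 and C9 share a double bond, as do C5 and C7. C7-C3 and C9-C1 form, and the product holds a ring of six carbons. C5-C4 rises to a double bond in the drawn product, while C7-C5, C4-C9 and C3-C1 drop to single bonds. The step drawn here, read from left to right, is a Diels-Alder reaction. The transition state in question is the endo one, its reacting atoms forming a ring of six.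

What should these groups do to the energy of the step? The forecaster reasoned that the oxygen on C4 would feed electron density mainly to C9. It reasoned that the cyano group would pull density mainly from C1. It thought that the methoxy group would push back against the cyano group. The forecaster judged that pairing C9 with C1 would be a favourable match and that the methoxy group would dull it. It concluded that the barrier would lie below that of a bare diene with ethylene and would stay above that of a strongly activated pair. The forecaster reasoned that turning two pi bonds into two sigma bonds would make the step run downhill. It expected the lost conjugation of the methoxy and cyano groups through the alkene to trim that release. It expected the adjacent methoxy and cyano groups in the new ring to trim it further.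

So how high is the barrier, and counted how? Unless something else is named, barriers are counted from the separated molecules and given in electronic energy, in the gas phase, at ωB97M-V/def2-TZVP//B3LYP-D3(BJ)/def2-SVP. On that count the calculation brings a 22.2 kcal/mol barrier at ωB97M-V/def2-TZVP//B3LYP-D3(BJ)/def2-SVP in the gas phase, in electronic energy, above the separated molecules. The blind forecast of 20.0 kcal/mol for the barrier in electronic energy above the separated molecules at ωB97M-V/def2-TZVP//B3LYP-D3(BJ)/def2-SVP in the gas phase came out 2.2 kcal/mol too low.

Where else can the count begin? The two partners can settle into a complex, and from that minimum the path shows a 27.7 kcal/mol barrier at ωB97M-V/def2-TZVP//B3LYP-D3(BJ)/def2-SVP in the gas phase, in electronic energy, above the complex of the two partners. How far apart do the two zeros lie at the level of the geometry? Counted from the complex of the two partners the barrier in electronic energy at B3LYP-D3(BJ)/def2-SVP in the gas phase is 6.8 kcal/mol higher than counted from the separated molecules. The depth of the complex is no sharp number here: in a double-zeta basis close partners borrow each other's basis functions, and that lowers both the complex and the transition state by a few kcal/mol against the separated molecules.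

What does the method do when the structures stay fixed? Keeping the structures of the saddle point and of the minima on both sides as B3LYP-D3(BJ)/def2-SVP gave them, the barrier in electronic energy above the separated molecules in the gas phase is 16.6 kcal/mol at B3LYP-D3(BJ)/def2-SVP, 15.9 kcal/mol at B3LYP-D3(BJ)/6-31G(d), 18.7 kcal/mol at M06-2X/6-31G(d), 17.6 kcal/mol at PBE0-D3(BJ)/def2-TZVP and 22.2 kcal/mol at ωB97M-V/def2-TZVP. Each shift deserves its own look. Beside the level of the geometry, from B3LYP-D3(BJ)/def2-SVP to B3LYP-D3(BJ)/6-31G(d)//B3LYP-D3(BJ)/def2-SVP the barrier, counted from the separated molecules, moves by 0.7 kcal/mol: the two values count as about the same; both barriers are in electronic energy in the gas phase. Next, from B3LYP-D3(BJ)/def2-SVP to PBE0-D3(BJ)/def2-TZVP//B3LYP-D3(BJ)/def2-SVP the barrier, counted from the separated molecules, moves by 1.0 kcal/mol: the two values count as about the same; both barriers are in electronic energy in the gas phase. Then, from B3LYP-D3(BJ)/def2-SVP to M06-2X/6-31G(d)//B3LYP-D3(BJ)/def2-SVP the barrier, counted from the separated molecules, rises by 2.1 kcal/mol; both barriers are in electronic energy in the gas phase.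

Where does the step lead? The path shows a reaction energy of -32.4 kcal/mol at B3LYP-D3(BJ)/def2-SVP in the gas phase, in electronic energy, between the minima at the two ends of the path. The same path has a reaction energy of -37.8 kcal/mol at ωB97M-V/def2-TZVP//B3LYP-D3(BJ)/def2-SVP in the gas phase, in electronic energy, between the minima at the two ends of the path. The calculation also yields a reaction energy of -43.2 kcal/mol at ωB97M-V/def2-TZVP//B3LYP-D3(BJ)/def2-SVP in the gas phase, in electronic energy, between the separate, relaxed molecules of the two sides. The blind forecast of -36.0 kcal/mol for the reaction energy in electronic energy between the separate, relaxed molecules of the two sides at ωB97M-V/def2-TZVP//B3LYP-D3(BJ)/def2-SVP in the gas phase came out 7.2 kcal/mol too high.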